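I begin with the groups next to the metal, and here is the whole step: `c1ccc(/N=N/N2CC[C:5](=[O:6])CC2)cc1.[RuH:3]<-1<-2<-3<-4<-5<-6([N](CC[NH2:4]1)S(C)(=O)=O)<-[cH]1[cH]2[cH]6[cH]5[cH]4[cH]13>>c1ccc(/N=N/N2CC[CH:5]([OH:6])CC2)cc1.[Ru:3]1<-2<-3<-4<-5<-6([N](CC[NH:4]1)S(=O)(=O)C)<-[cH]1[cH]2[cH]6[cH]5[cH]4[cH]13`. At the start Ru3 bears benzene and a mesylated ethylenediamine. The energies and structures were produced by the neural network potential OrbMol v2. The diamine closes a five-membered ring with Ru3. Its mesylated nitrogen sits on the metal as one end of that ring, and N4 is the other end. Ru3 also holds the hydrogen H3. N4 holds H4 and one further hydrogen. Now I look at the partner. It is a ketone, with C5 and O6 as its carbonyl group, inside a six-membered ring. That ring has one nitrogen, and this nitrogen carries a phenyl triazene group. I set that end aside, as the drawing leaves it the same on both sides. What happens here is the reduction of a carbonyl group by a ruthenium hydride and the amine bound beside it. As the drawing has it, C5-H3 and O6-H4 form while Ru3-H3 and N4-H4 break. This is a single step of the cycle, from a complex treated as formed.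

The drawing leaves some things open, and I write them down. Where do the partners sit relative to each other in the starting form? Do H3 and H4 travel in one motion, or one after the other? How far has each got at the top of the barrier? How tall is that barrier, and where does the final form lie?

I take the partners first. At the start and at the end the two drawn molecules lie together as one complex. Bond lengths at the start and the end are left out, as too few were checked. Next I go to the saddle point and read the moving atoms. Ru3-H3 is 1.87 Å at the top of the barrier, and C5-H3 is 1.23 Å at the top of the barrier. At the top of the barrier N4-H4 measures 1.20 Å, and at the top of the barrier O6-H4 is 1.29 Å. I check the atoms around them. At the top of the barrier O6-C5 is 1.32 Å, and at the top of the barrier Ru3-N4 measures 2.08 Å. At the top of the barrier the angle Ru3-H3-C5 comes to 154°, and at the top of the barrier the angle N4-H4-O6 comes to 167°. The hydride still bridges metal and carbon at the saddle point, nearer to carbon, while the proton is on the move. A stop on the way, at an ion pair in which only the hydride has moved, is not ruled out by this method, and it would mean a second saddle point. In the final form C5 is an alcohol carbon in the same six-membered ring, and N4 keeps one hydrogen on the metal.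

Energies come last. OrbMol v2 was fitted to ωB97M-V/def2-TZVPD; a small network trained at that level on like steps corrected its electronic energies. Zero-point energy is not part of the electronic energies, while a hydrogen moves in this step. The scale is gas-phase electronic energy, from the starting minimum. I read off a 17.7 kcal/mol barrier. The barrier is counted from a single conformer and arrangement of the partners, and a lower one is not ruled out. The second minimum sits 6.5 kcal/mol above the first, and that leaves 11.2 kcal/mol for the reverse step.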